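Start with what sits at the reacting atoms in this reaction: `CC[C:7](C(=O)OC)=[N+:5]=[N-:4].CC(=O)[C:2]#[CH:1]>>CC[C@@:7]1(C(=O)OC)[N:5]=[N:4][CH:1]=[C:2]1C(C)=O`. The step drawn here, read from left to right, is a 1,3-dipolar cycloaddition of a diazo compound to an alkyne. What does the diazo compound carry? Its carbon C7 bears an ethyl group and a methyl ester group, and no hydrogen. C7 is bonded to N5, the central nitrogen with the formal plus charge, and N4 at the end of the chain has the formal minus charge. And the other molecule? It is `[CH:1]#[C:2]C(C)=O`, a terminal alkyne: C1 carries one hydrogen, and C2 carries an acetyl group. Which bonds change? C7-C2 forms, and N4-C1 forms. C7-N5, a double bond in the diazo compound, drops to a single bond. C2-C1 is a triple bond in the alkyne and a double bond in the product. What do you get from these changes? The product `CC[C@@:7]1(C(=O)OC)[N:5]=[N:4][CH:1]=[C:2]1C(C)=O` has a ring of five atoms as drawn, made up of C7, N5, N4, C1 and C2. It has no formal charges, and C7 is drawn as a stereocentre. As its zero a barrier has the separated molecules; a solvent model enters by single points alone, on the geometries optimised in the gas phase; barriers are told in electronic energy, at B3LYP-D3(BJ)/def2-SVP. The barrier of this step is 10.1 kcal/mol in a conductor-like polarizable continuum model of acetonitrile, 9.7 kcal/mol in the SMD (solvation model based on density) continuum model of acetonitrile; the shift with the change of model is -0.4 kcal/mol. With 520 steps of this class counted, the median of the shifts is -0.8 kcal/mol, and -1.3 kcal/mol to -0.2 kcal/mol is the span of eight in ten; this step is one of the counted; it lies within that span. If a further step of this class is in question, the barrier in the conductor-like model of acetonitrile less 0.8 kcal/mol serves as the estimate of the one in the SMD model of acetonitrile, in most cases within 0.6 kcal/mol (so far does the span reach from its median); the margin speaks of the shift alone and leaves open whether either model is right; the margin of this class is larger than half of its median shift (0.6 kcal/mol against 0.8 kcal/mol): in eight of ten counted steps the barrier shifts the same way, by -1.3 kcal/mol at one end and -0.2 kcal/mol at the other. Taking this step as the case, 10.1 kcal/mol less 0.8 kcal/mol is 9.3 kcal/mol, and the calculation in the SMD model of acetonitrile has 9.7 kcal/mol; the gap, 0.4 kcal/mol, lies inside the margin; with nothing taken off the gap would be the same, 0.4 kcal/mol.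

How often such an estimate holds was counted on some computed cases of the class; for further cases it may hold less often.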